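Which bonds form and which break? Start from the step as drawn: `[RhH2+:4]<-1<-2(<-[P:1](C)(C)CCC[P:6]1(C)C)(<-[OH:5]C)<-[CH2:3]=[CH:7]2CN(c1[n:8]cccc1)OCc1ccc(cc1)OC>>[RhH+:4]<-1([C@@H:7]([CH3:3])CN(c2[n:8]cccc2)OCc2ccc(OC)cc2)(<-[OH:5]C)<-[P:1](C)(CCC[P:6]1(C)C)C` C3-H4 forms, and Rh4-H4 and Rh4-C3 pass into an agostic contact. What happens here is a hydride shift from a cationic rhodium dihydride to the end carbon of a bound alkene. All the figures below have one origin. Both geometries and energies stem from the neural network potential OrbMol v2. Now read the metal. At the start Rh4 holds bis(dimethylphosphino)propane and methanol. P1 and P6 each carry a pair of methyl groups, and with a chain of three methylene groups they form a six-membered ring with Rh4. The oxygen of the methanol carries H5. Rh4 also holds H4, a second hydride, and the alkene C3-C7 side-on. C3 is the end carbon, a methylene. C7 carries a methylene that leads to a nitrogen, and this nitrogen bears a pyridine ring, joined through the carbon beside N8, and an oxygen with a para-methoxybenzyl group. H4 is the atom that travels. C3 ends as a methyl group on C7, and C7 becomes a stereocentre bonded to Rh4.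

What does the drawing leave open? Is a turn of the alkene part of the climb? The alkene starts lined up with the bond from Rh4 to H4, so no turn is in the barrier. How many arrangements of the ligands were tried? One arrangement of the ligands was computed. What about the overall charge? The whole is a singly charged cation, taken without a counterion. Do H4 and C3 part from the metal at the end? It is not drawn, but at the end H4 and C3 are still held by Rh4, an agostic contact. Does the methanol keep its contact with the pyridine nitrogen? The distance H5···N8 keeps the value 1.7 Å from start to end.

Now the shape at the three points. Rh4-H4 runs from 1.57 Å in the starting form to 1.61 Å at the top of the barrier and to 1.86 Å in the final form. Rh4-C3 is 2.26 Å in the starting form, 2.23 Å at the top of the barrier and 2.33 Å in the final form. C7-C3 goes from 1.38 Å through 1.42 Å at the top of the barrier to 1.50 Å, and Rh4-C7 moves from 2.16 Å at the top of the barrier to 2.07 Å in the final form. Rh4-P1 measures 2.33 Å at the top of the barrier, against 2.37 Å in the starting form and 2.23 Å in the final form. Rh4-P6 passes from 2.26 Å through 2.30 Å at the top of the barrier to 2.35 Å. And the new bond? In the final form C3-H4 measures 1.18 Å. The saddle-point length of C3-H4 is left out, as the method fixes it less well.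

On to the energies. OrbMol v2 was fitted to ωB97M-V/def2-TZVPD; a small network taught at that level on like steps corrected its electronic energies. The electronic energies contain no zero-point energy, while a hydrogen moves in this step. The scale is gas-phase electronic energy, from the first minimum. From there the hydride crosses an activation barrier of 2.2 kcal/mol. The barrier belongs to one starting conformer. The second minimum sits 3.9 kcal/mol below the first. In one direction, forward or back, the barrier lies near the method's error.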